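The bonds to be made and broken can be read off `C[C:5](=[O:3])[N:1](C)[SiH2:2]C(F)(F)F>>C/[C:5]([O:3][SiH2:2]C(F)(F)F)=[N:1]\C`: Si2-O3 forms and Si2-N1 breaks. The silicon atom keeps its trifluoromethyl group and its two hydrogens, and it exchanges N1 for O3 as its partner. Around C5 the drawn bonds change as well: C5-O3 drops to a single bond and N1-C5 rises to a double bond.

The step drawn here, read from left to right, is a 1,3-shift of a silyl group from nitrogen to oxygen.

Where does the geometry of this shift come from? The saddle point and the minima on both sides were optimised at B3LYP-D3(BJ)/def2-SVP in the gas phase. Every other level in this account is a single point on those geometries.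

How high is the barrier at the geometry's own level, and what does the whole step cost? Barriers are counted from the reactant at its lowest located minimum; unless something else is named they are given in electronic energy, in the gas phase, at B3LYP-D3(BJ)/def2-SVP. For this shift of silicon the calculation arrives at a barrier in electronic energy above the reactant at its lowest located minimum at B3LYP-D3(BJ)/def2-SVP in the gas phase that comes to 9.1 kcal/mol. Between the two sides lies a 6.4 kcal/mol reaction energy in electronic energy between the separate, relaxed molecules of the two sides at B3LYP-D3(BJ)/def2-SVP in the gas phase.

What comes out when these structures are taken to M06-2X/6-311+G(d,p)? The saddle point now has a barrier in electronic energy above the reactant at its lowest located minimum at M06-2X/6-311+G(d,p)//B3LYP-D3(BJ)/def2-SVP in the gas phase that comes to 8.5 kcal/mol. The two sides are separated by a 5.7 kcal/mol reaction energy in electronic energy between the separate, relaxed molecules of the two sides at M06-2X/6-311+G(d,p)//B3LYP-D3(BJ)/def2-SVP in the gas phase. Set against B3LYP-D3(BJ)/def2-SVP, M06-2X/6-311+G(d,p)//B3LYP-D3(BJ)/def2-SVP moves the barrier, counted from the reactant at its lowest located minimum, by 0.6 kcal/mol, which counts as about the same, both in electronic energy in the gas phase.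

Keep that basis set and change the rest of the level: what does ωB97X-D/6-311+G(d,p) give? On the same geometries the step shows a barrier in electronic energy above the reactant at its lowest located minimum at ωB97X-D/6-311+G(d,p)//B3LYP-D3(BJ)/def2-SVP in the gas phase that comes to 9.9 kcal/mol. Across the step stands a 7.3 kcal/mol reaction energy in electronic energy between the separate, relaxed molecules of the two sides at ωB97X-D/6-311+G(d,p)//B3LYP-D3(BJ)/def2-SVP in the gas phase. Set against B3LYP-D3(BJ)/def2-SVP, ωB97X-D/6-311+G(d,p)//B3LYP-D3(BJ)/def2-SVP moves the barrier, counted from the reactant at its lowest located minimum, by 0.8 kcal/mol, which counts as about the same, both in electronic energy in the gas phase.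

Now the basis set of the geometry's own level returns: what stands at ωB97X-D/def2-SVP? The saddle point here has a barrier in electronic energy above the reactant at its lowest located minimum at ωB97X-D/def2-SVP//B3LYP-D3(BJ)/def2-SVP in the gas phase that comes to 9.3 kcal/mol. For the two sides the calculation has a 7.6 kcal/mol reaction energy in electronic energy between the separate, relaxed molecules of the two sides at ωB97X-D/def2-SVP//B3LYP-D3(BJ)/def2-SVP in the gas phase. Set against B3LYP-D3(BJ)/def2-SVP, ωB97X-D/def2-SVP//B3LYP-D3(BJ)/def2-SVP moves the barrier, counted from the reactant at its lowest located minimum, by 0.2 kcal/mol, which counts as about the same, both in electronic energy in the gas phase.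

One basis set remains: what does ωB97X-D/def2-TZVP give for this saddle point? On those geometries the step has a barrier in electronic energy above the reactant at its lowest located minimum at ωB97X-D/def2-TZVP//B3LYP-D3(BJ)/def2-SVP in the gas phase that comes to 7.9 kcal/mol. Between reactant and product it places a 5.2 kcal/mol reaction energy in electronic energy between the separate, relaxed molecules of the two sides at ωB97X-D/def2-TZVP//B3LYP-D3(BJ)/def2-SVP in the gas phase. Set against B3LYP-D3(BJ)/def2-SVP, ωB97X-D/def2-TZVP//B3LYP-D3(BJ)/def2-SVP lowers the barrier, counted from the reactant at its lowest located minimum, by 1.2 kcal/mol, both in electronic energy in the gas phase.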